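What could the forecaster see, and what not? It had the drawn structures, the list of bonds that change, and the names of the method and the medium. It had no energy, no distance and no bond order from any calculation.

What do the structures say? The reactant is `C=[C:8](C)/[C:9](C)=[N:7]\[C:6](C)(C)[CH3:4]`. Three products stand on the other side: `[CH2:4]=[C:6](C)C`, `C[C:9]#[N:7]` and `C=[CH:8]C`. C8-H4 forms. C4-H4 breaks, C6-N7 breaks and C9-C8 breaks. C6-C4 rises to a double bond, and the double bond between C9 and N7 is drawn triple in the nitrile. The six atoms H4, C4, C6, N7, C9 and C8 make up the ring of the transition state.

How high did the forecaster expect the barrier to be? The forecaster reasoned that three single bonds would have to be weakened at once while only one new bond forms. It reasoned that this reorganisation of electrons should cost more than a simple shift of a hydrogen atom. The forecaster thought that the methyl groups on C6 and on C8 would help somewhat. From these grounds it guessed its barrier.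

Where did the forecaster expect the transition state to stand? The forecaster judged that the strong triple bond of the nitrile should keep the saddle point from being late. It also expected the hydrogen to be somewhat beyond the middle of its transfer, because one forming bond would stand against three breaking ones. The forecaster concluded that the transition state would be central. For the hydrogen it guessed a stretched C4-H4 distance and a C8-H4 distance slightly greater than that.

What does the geometry of the saddle point look like? The calculation gives 1.28 Å for C8-H4 and 1.42 Å for C4-H4 and 2.03 Å for C6-N7 and 1.99 Å for C9-C8 at the transition state. On the two bonds to the hydrogen: C8-H4 at the transition state, 1.28 Å, is shorter than C4-H4, 1.42 Å. The forecaster's guess that C8-H4 would be slightly the longer of the two does not hold.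

How far has each bond changed? For what comes next, bond orders are Wiberg bond orders in the IAO basis and charges are IAO charges, at B3LYP-D3(BJ)/def2-SVP on the data set's geometries. The calculation gives C8-H4 with a bond order of 0.53 at the transition state and C4-H4 with a bond order of 0.38. Among the heavy atoms of the ring, the bond order of C6-N7 at the transition state, 0.41, and that of C9-C8, 0.43, are about the same. The two bonds that take on multiple character appear as C6-C4 with a bond order of 1.35 at the transition state and C9-N7 with a bond order of 2.38. On the shares of change: C8-H4 has made 56% of its change in bond order, and C4-H4 has made 60% of its change in bond order. For the two heavy-atom bonds, C6-N7 has made 59% of its change in bond order, and C9-C8 has made 55% of its change in bond order. Over the whole set, on average the four forming and breaking bonds stand at 58% of their change in bond order.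

How high is the barrier? A word on conventions comes before the energies: energies are given in electronic energy at B3LYP-D3/TZVP in the gas phase, unless something else is named, and a barrier is counted from the reactant as the data set optimised it on its own. The RGD1 data set gives the energies, at B3LYP-D3/TZVP; ours, on the set's geometries, are the bond orders and charges, at B3LYP-D3(BJ)/def2-SVP; the set assigned the saddle point to this reaction with a trained classifier, and it reports no path followed from it at a DFT level. For the fragmentation the calculation gives a barrier of 74.7 kcal/mol in electronic energy at B3LYP-D3/TZVP in the gas phase (above the reactant as the data set optimised it on its own). Between the two sides the calculation gives a reaction energy in electronic energy at B3LYP-D3/TZVP in the gas phase (between the molecules of the two sides, each as the data set optimised it on its own) that comes to 16.6 kcal/mol. For the way back from the three products the calculation gives a reverse barrier of 58.2 kcal/mol in electronic energy at B3LYP-D3/TZVP in the gas phase (above the separate products, each as the data set optimised it on its own).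

What became of the forecast, item by item? On the barrier: the blind forecast of 50.0 kcal/mol for the barrier in electronic energy at B3LYP-D3/TZVP in the gas phase (above the reactant as the data set optimised it on its own) was 24.7 kcal/mol too low. On the place of the saddle point: the blind forecast that the transition state would be central holds: this is a central transition state. On the forming bond to the hydrogen: the blind forecast of 1.40 Å for C8-H4 at the transition state was 0.12 Å too long, which counts as a hit. On the breaking bond to the hydrogen: the forecast of 1.38 Å for C4-H4 was 0.04 Å too short, which counts as a hit.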